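`C[c:8]1[n:11][n:5][cH:9][n:6][n:7]1.C[Si](C)(C)C[C:2]#[CH:10]>>C[Si](C)(C)C[C:2]1=[CH:10][C@@H:9]2[N:5]=[N:11][C@@:8]1(C)[N:7]=[N:6]2`

`C[c:8]1[n:11][n:5][cH:9][n:6][n:7]1.CC(C)(C)[C:2]#[CH:10]>>CC(C)(C)[C:2]1=[CH:10][C@@H:9]2[N:5]=[N:11][C@@:8]1(C)[N:7]=[N:6]2`

The two reactions drawn here belong to one class: read from left to right, each is a Diels-Alder reaction of an azine with an alkyne.

The single change between the two structures is the group on C2 of the alkyne. The (trimethylsilyl)methyl member has a methylene carbon between C2 and a silicon atom bearing three methyl groups; the tert-butyl member has a quaternary carbon on C2 bearing three methyl groups. C2 is itself a reacting atom: the changed group stands directly on an atom that receives a new bond. Everything else is common to both members. The azine is a methyl-bearing tetrazine, a six-membered ring of C8, N11, N5, C9, N6 and N7, with the methyl group on C8 and a hydrogen on C9. Each alkyne is terminal, with a hydrogen on C10. Two bonds form, C8-C2 and C9-C10, and no bond breaks as drawn. C2-C10 drops to a double bond. C8-N7, C8-N11, N5-C9 and N6-C9 drop to single bonds, while N7-N6 and N11-N5 rise to double bonds. Each product is a bicyclic adduct that keeps all four nitrogen atoms: C8, bearing the methyl group, and C9, bearing hydrogen, are bridgeheads joined by three two-atom bridges, N11-N5, N7-N6 and C2-C10.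

All barriers here are electronic energies from one level, B3LYP-D3(BJ)/def2-SVP; no lower barrier is named where the two lie within 1.0 kcal/mol; no structure is optimised anew in the solvent model: the geometries are the gas-phase ones; the two barriers have the same kind of zero: the separated molecules.

The barriers in the gas phase are 13.2 kcal/mol for the (trimethylsilyl)methyl member and 18.9 kcal/mol for the tert-butyl member; the gap is 5.7 kcal/mol, and the lower barrier is the (trimethylsilyl)methyl member's.

In a conductor-like polarizable continuum model of toluene one finds a barrier of 13.4 kcal/mol for the (trimethylsilyl)methyl member and of 18.9 kcal/mol for the tert-butyl member: the (trimethylsilyl)methyl member has the lower barrier, by 5.5 kcal/mol.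

The change from the gas phase to the conductor-like model of toluene moves the (trimethylsilyl)methyl member's barrier by +0.2 kcal/mol and the tert-butyl member's by 0.0 kcal/mol; taken as the tert-butyl member's barrier less the (trimethylsilyl)methyl member's, the gap is +5.7 kcal/mol in the gas phase and +5.5 kcal/mol in the conductor-like model of toluene, a move of 0.2 kcal/mol.

Across 100 counted pairs of 84 reactions in this class, the same change of medium moves a barrier by 0.2 kcal/mol in the median and a pair's gap by 0.2 kcal/mol, sizes without sign; eight of ten gaps move by 0.5 kcal/mol or less; where the gap is called in the gas phase, in 46 pairs, the order holds in the conductor-like model of toluene in 38, turns in none and is too close to call in 8; this pair is among those counted.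

As for a further pair of this class, take the gap in the gas phase as the estimate of the gap in the conductor-like model of toluene, usually to within 0.5 kcal/mol; a barrier by itself moves by 0.2 kcal/mol in the median, no further than a gap (0.2 kcal/mol); how true the continuum model is lies outside these numbers.

Worked on this pair: a move of 0.2 kcal/mol, within the allowance of 0.5 kcal/mol; the order of the two holds, with the (trimethylsilyl)methyl member the lower in the gas phase as in the conductor-like model of toluene.

How often such an estimate holds was counted on some computed cases of the class; for further cases it may hold less often.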